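Start with the drawings of `CO[C:3]1=[C:1]([Si](C)(C)C)[CH2:2][C:4](=O)[O:6][CH2:5]1` and `CO[C:3]1=[C:1](O[Si](C)(C)C)[CH2:2][C:4](=O)[O:6][CH2:5]1`. Both are six-membered cyclic esters with a double bond in the ring. Walk round the ring: C1, C2, the carbonyl carbon C4, the ring oxygen O6, C5, C3, and back to C1. C2 is a methylene group between C1 and C4, and C5 is a methylene group between O6 and C3. C3 carries a methoxy group. C1 carries the group that varies, trimethylsilyl in one member and trimethylsiloxy in the other.

In the step, C2-C4 breaks and C5-O6 breaks. C4 and O6 leave as carbon dioxide, with C4-O6 rising to a double bond. In the remaining carbon chain, C2-C1 rises to a double bond, C3-C5 rises to a double bond, and C1-C3 drops to a single bond. The varied group stands on C1, an atom of the new diene and the direct neighbour of C2, which is one end of a breaking bond.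

From the structures the forecaster pictured a charge-separated transition state, positive on the carbon chain and negative on the departing carbon dioxide piece. It reasoned that the lone pairs of the siloxy oxygen would help carry that positive charge. The forecaster thought that a trimethylsilyl group on C1 would offer no such help. The forecaster expected the trimethylsiloxy member to have the lower barrier, and it guessed a size for the gap as well.

Energies are given in electronic energy at ωB97M-V/def2-TZVP//B3LYP-D3(BJ)/def2-SVP in the gas phase, unless something else is named, and a barrier is counted from the reactant at its lowest located minimum. The blind forecast that the trimethylsiloxy member would have the lower barrier holds: the barrier in electronic energy above the reactant at its lowest located minimum at ωB97M-V/def2-TZVP//B3LYP-D3(BJ)/def2-SVP in the gas phase for the trimethylsiloxy member, 36.6 kcal/mol, is lower than that for the trimethylsilyl member, 45.1 kcal/mol. On the size of the gap, the blind forecast of 3.0 kcal/mol for the gap by which the trimethylsiloxy member would lie below the other, both barriers taken in electronic energy above the reactant at its lowest located minimum at ωB97M-V/def2-TZVP//B3LYP-D3(BJ)/def2-SVP in the gas phase, came out 5.5 kcal/mol too small. Set side by side, the barrier in electronic energy above the reactant at its lowest located minimum at ωB97M-V/def2-TZVP//B3LYP-D3(BJ)/def2-SVP in the gas phase of the trimethylsilyl member lies 8.5 kcal/mol above that of the trimethylsiloxy member.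

Now the transition states. The bond to ask about now is C2-C4, with its end on C2 beside the changed group. C2-C4 at the transition state of the trimethylsiloxy member, 1.66 Å, is shorter than that bond at the transition state of the trimethylsilyl member, 1.70 Å. The other breaking bond is C5-O6, and with it comes the question of how much of each bond's change has taken place. By bond order is meant the Wiberg bond order in the IAO basis, at B3LYP-D3(BJ)/def2-SVP. The two members are about the same in the C5-O6 distance and the mean share of their change in bond order that the two breaking bonds have made, all at the transition state.

Inside each member, the two breaking bonds can be set against each other. At the transition state of the trimethylsilyl member, C5-O6 is further along than C2-C4, and at the transition state of the trimethylsiloxy member, C5-O6 is further along than C2-C4. How evenly do the two breaking bonds move? The synchronicity at the transition state of the trimethylsiloxy member, 0.48, is smaller than that at the transition state of the trimethylsilyl member, 0.60. Next is the place of the saddle point on the path from reactant to products. The transition state is central in both members.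

The step ends in carbon dioxide and a diene, `C=C(OC)C(=C)[Si](C)(C)C` in one member and `C=C(OC)C(=C)O[Si](C)(C)C` in the other. The reaction energy in electronic energy between the separate, relaxed molecules of the two sides at ωB97M-V/def2-TZVP//B3LYP-D3(BJ)/def2-SVP in the gas phase for the trimethylsilyl member, -0.9 kcal/mol, is higher than that for the trimethylsiloxy member, -3.7 kcal/mol.

A second look at the two barriers closes the comparison. The barrier in electronic energy above the reactant at its lowest located minimum at B3LYP-D3(BJ)/def2-SVP in the gas phase for the trimethylsiloxy member, 30.8 kcal/mol, is lower than that for the trimethylsilyl member, 38.3 kcal/mol.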